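In `[CH:7]#[N+:9][S-:8].COC(=O)[C:4]#[C:6]C(C)(C)C>>COC(=O)[c:4]1[cH:7][n:9][s:8][c:6]1C(C)(C)C` two bonds have to be made, C7-C4 and S8-C6. No bond has to be broken outright: C7-N9 and C4-C6, both drawn as triple bonds, remain as double bonds when the product is written with alternating bonds.

The step drawn here, read from left to right, is a 1,3-dipolar cycloaddition of a nitrile sulfide to an alkyne.

What is the first molecule? The nitrile sulfide `[CH:7]#[N+:9][S-:8]` is a chain of three heavy atoms, C7, N9 and S8. C7 carries one hydrogen and no other substituent, and a triple bond joins it to N9. N9 bears a formal positive charge and has S8 as its other neighbour. S8 bears a formal negative charge and is bonded to nothing else. The two ends of the chain, C7 and S8, are the atoms that take up the new bonds.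

What is the second molecule? The alkyne `COC(=O)[C:4]#[C:6]C(C)(C)C` has its triple bond between C4 and C6, and the two carbons carry different groups. C4 bears a methyl ester group, attached through the carbonyl carbon. C6 bears a tert-butyl group, attached through its quaternary carbon. Neither alkyne carbon carries a hydrogen.

Which end meets which? C7, the hydrogen-bearing end of the nitrile sulfide, bonds to C4, the carbon with the ester group. S8 bonds to C6, the carbon with the tert-butyl group.

What is new in the product? `COC(=O)[c:4]1[cH:7][n:9][s:8][c:6]1C(C)(C)C` holds a five-membered ring of C4, C7, N9, S8 and C6, and the formal charges of the nitrile sulfide are gone.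

Geometries from B3LYP-D3(BJ)/def2-SVP; on them electronic energies in the gas phase, barriers from the separated molecules.

3.1 kcal/mol at B3LYP-D3(BJ)/def2-SVP, 6.5 kcal/mol at B3LYP-D3(BJ)/def2-TZVP: this step's barrier moves by +3.4 kcal/mol between the two.

The 298 steps of its class computed alike show +2.4 kcal/mol in the median for that change, eight of ten between +1.8 kcal/mol and +3.4 kcal/mol: this step lies at the upper edge of that span.

In eight of ten or more of these steps the class's median, added to the barrier at B3LYP-D3(BJ)/def2-SVP, gave the barrier at B3LYP-D3(BJ)/def2-TZVP to within 1.0 kcal/mol: on a next step of the class computed alike allow for that much.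

For this step the sum is 5.5 kcal/mol and the barrier at B3LYP-D3(BJ)/def2-TZVP 6.5 kcal/mol: 1.0 kcal/mol apart, within the allowance.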